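How far can someone get on this step with nothing but the structures in hand: `Cl[C:2]#[N+:9][O-:3].COC[CH:8]=[CH2:4]>>COC[C@H:8]1[C:2](Cl)=[N:9][O:3][CH2:4]1`?

The forecaster's first thought on seeing these structures was that the chlorine on C2 should lower the unoccupied orbital of the dipole. Before we follow that thought, let us read the drawing slowly. The step drawn here, read from left to right, is a 1,3-dipolar cycloaddition of a nitrile oxide to an alkene. Partner A is `[O-:3][N+:9]#[C:2]Cl`, which bears C2, O3 and N9, and partner B is `[CH2:4]=[CH:8]COC`, which bears C4 and C8. Look at where the groups sit. C2 carries the chlorine, N9 lies between C2 and O3, and the methoxymethyl arm stands on C8, while C4 is the bare methylene end of the double bond. Two bonds form, C2-C8 and O3-C4, and these close a ring of five atoms in the drawn product, running C2, N9, O3, C4, C8. In that ring C2 keeps its chlorine and is joined to N9 by a double bond, and C4-C8 has dropped from a double bond to a single bond.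

Now back to the forecaster's reasoning. The forecaster judged the alkene to be unactivated. It expected the chlorine to speed the reaction somewhat, and it guessed a figure for the barrier above the complex of the two partners. The forecaster reasoned that C2-C8 should involve the larger orbital coefficients on both partners, which is probably mistaken, as the occupied π orbital of such an alkene is usually larger on the methylene end, here C4. It expected that bond to be the shorter of the two forming bonds, and it guessed a length for each. The forecaster judged the transition state early, because the forming bonds should still be long.

Let us walk through what the calculation gives, one item at a time, and keep each result beside its question. Start with the shape of the path. The path has a single stage, with a single imaginary frequency of 355i cm-1.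

Take the new carbon-carbon bond next. The optimised structure has C2-C8 measuring 2.30 Å at the transition state. The forecast of 2.20 Å for C2-C8 came out 0.10 Å too short, which counts as a hit.

The carbon-oxygen bond stands on the other side of the ring. The same structure has O3-C4 measuring 2.34 Å. The forecast of 2.38 Å for O3-C4 came out 0.04 Å too long, which counts as a hit. For scale, the path ends with C2-C8 measuring 1.52 Å at the product end of the path and O3-C4 measuring 1.45 Å.

How high is the climb, then? Unless something else is named, an energy here is an electronic energy at ωB97M-V/def2-TZVP on geometries from B3LYP-D3(BJ)/def2-SVP in the gas phase, and a barrier is counted from the complex of the two partners. Across the whole step the calculation has a reaction energy of -54.3 kcal/mol in electronic energy between the minima at the two ends of the path at ωB97M-V/def2-TZVP//B3LYP-D3(BJ)/def2-SVP in the gas phase. Five levels can be set side by side on the same structures. With the saddle point and the minima on both sides kept as optimised at B3LYP-D3(BJ)/def2-SVP, the barrier in electronic energy above the complex of the two partners in the gas phase comes to 11.6 kcal/mol at B3LYP-D3(BJ)/def2-SVP, 14.7 kcal/mol at M06-2X/6-31G(d), 14.9 kcal/mol at ωB97X-D/def2-SVP, 15.9 kcal/mol at ωB97X-D/def2-TZVP and 14.7 kcal/mol at ωB97M-V/def2-TZVP. The blind forecast of 13.0 kcal/mol for the barrier in electronic energy above the complex of the two partners at ωB97M-V/def2-TZVP//B3LYP-D3(BJ)/def2-SVP in the gas phase came out 1.7 kcal/mol too low, which counts as a hit.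

That leaves the look of the transition state. By bond order is meant the Wiberg bond order in the IAO basis, by charge the IAO charge, at B3LYP-D3(BJ)/def2-SVP. Begin with the two new bonds: the bond order of C2-C8 at the transition state, 0.25, and that of O3-C4, 0.21, are about the same. Inside the two partners the calculation has a C2-N9 bond order of 2.06 at the transition state, a C8-C4 bond order of 1.69 and an O3-N9 bond order of 1.41. Between the partners, partner A has taken up 0.05 e of charge at the transition state, and partner B has given up 0.05 e of charge at the transition state. In the imaginary mode, C2-C8 makes up 62% of the stretching of the two forming bonds in the imaginary mode, and O3-C4 makes up 38% of the stretching of the two forming bonds in the imaginary mode. Measured against the whole change, C2-C8 stands at 26% of its change in bond order at the transition state, and O3-C4 stands at 23% of its change in bond order. On average the two forming bonds stand at 24% of their change in bond order. The blind forecast that the transition state would be early holds: the transition state is early.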